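In the substrate, `n1[c:2](c2cnn(C)c2nc1-c1oc2c(cc(cc2)[N+]([O-])=O)c1)[Cl:4]`, Cl4 sits on C2, an aromatic ring carbon. One neighbour of C2 is a ring nitrogen; the other is a carbon shared by the two fused rings of the core. The six-membered ring of that core holds two nitrogens, and the carbon between them carries a benzofuran unit bearing a nitro group. A methyl group sits on a nitrogen of the five-membered ring. The pyrrolide, `c1[n-:3]ccc1`, bears its formal negative charge on N3.

What stands on the other side of the arrow? In the product `c1c2cc(oc2ccc1[N+]([O-])=O)-c1nc2c(cnn2C)[c:2](n1)-[n:3]1cccc1`, N3 is bonded to C2, the carbon that held Cl4, and Cl4 appears as the chloride ion `[Cl-:4]`. Two bonds change, then: C2-N3 forms and C2-Cl4 breaks.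

The step is an attack of an anionic nucleophile at an aromatic carbon that carries a halogen.

How long are these two bonds at the transition state? The optimised structure there has C2-N3 measuring 2.28 Å and C2-Cl4 at 1.74 Å in the transition state. For comparison, the reactant side has a C2-Cl4 separation of 1.74 Å at the reactant end of the path, and the product side has C2-N3 at 1.40 Å at the path's end.

What do the bond orders say about the same picture? Here Wiberg bond orders and charges come from GFN2-xTB. The transition state has a C2-N3 bond order of 0.22 at the transition state and a C2-Cl4 bond order of 0.96.

Which partner gives electrons? The pyrrolide has given up charge at the transition state, and the substrate has taken up charge at the saddle point.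

How large is the barrier? Here counting starts at the two partners' complex, with gas-phase electronic energy, except where stated. Behind both energies and geometries stands a neural network potential named OrbMol v2. In the calculation, the climb comes out as a barrier of 6.8 kcal/mol. One starting conformer underlies the barrier.

Where does the step finish? The calculation closes it with a reaction energy of -36.0 kcal/mol between the minima at either end, with the products still together as one complex. The potential stands in for ωB97M-V/def2-TZVPD. The energy of the saddle point was lowered by three tenths of a kcal/mol, to agree with DFT on like steps.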